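In `[BH3-:1][NH3+:7].Fc1ccc(C[CH:5]=[O:3])cc1>>[BH2:1][NH2:7].Fc1ccc(C[CH2:5][OH:3])cc1`, B1 carries three hydrogens and a bond to N7, which carries three hydrogens of its own, while C5 carries one hydrogen, a double bond to O3 and a methylene group. The step drawn here, read from left to right, is a transfer of two hydrogens from an amine borane to a carbonyl group. The left-hand molecule is the amine borane, drawn with a formal negative charge on B1 and a formal positive charge on N7. Its partner is an aldehyde: the methylene group joins C5 to a benzene ring, and a fluorine stands on that ring para to the link. H1 is the hydrogen that leaves boron: the B1-H1 bond breaks and the H1-C5 bond forms. H7 is the hydrogen that leaves nitrogen: the H7-N7 bond breaks and the H7-O3 bond forms. C5-O3 drops to a single bond. On the product side, B1 and N7 each hold two hydrogens and no formal charge, C5 holds two hydrogens, and O3 holds the former H7 as an alcohol group. One level serves throughout, B3LYP-D3(BJ)/def2-SVP, and the energies are electronic; nothing was optimised in a solvent model: the gas-phase geometries are kept, and the energy in such a model is computed on them as they are; every barrier is taken from the separated molecules. For this step the calculation gives a barrier of 5.2 kcal/mol in a conductor-like polarizable continuum model of acetonitrile and of 6.5 kcal/mol in the SMD (solvation model based on density) continuum model of acetonitrile; the shift with the change of model is +1.3 kcal/mol. With 292 steps of this class counted, the median shift of the barrier is +1.4 kcal/mol; eight of ten lie between +1.1 kcal/mol and +1.6 kcal/mol; this step belongs to those counted and lies within that span. Where a further step of this class comes in, add 1.4 kcal/mol to its barrier in the conductor-like model of acetonitrile to estimate the one in the SMD model of acetonitrile; the margin that goes with the estimate is 0.3 kcal/mol, the span's greatest distance from the median; the margin takes up the spread of the shift: how near a continuum model comes to a real solvent is another matter. On the present step 5.2 kcal/mol plus 1.4 kcal/mol comes out at 6.6 kcal/mol, beside 6.5 kcal/mol computed in the SMD model of acetonitrile, and that leaves 0.1 kcal/mol, inside the margin; with nothing added the gap would be 1.3 kcal/mol. On the same geometries the more reliable ωB97M-V/def2-TZVP puts this step's gas-phase barrier 7.0 kcal/mol higher than B3LYP-D3(BJ)/def2-SVP does.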